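`C[C:2]1=[CH:4][CH:10]=[C:1](c2ccncc2)[CH2:3][S:5](=O)(=O)[CH2:7]1>>C[C:2](/[CH:4]=[CH:10]\[C:1](c1ccncc1)=[CH2:3])=[CH2:7].O=[S:5]=O`

`C[C:2]1=[CH:4][CH:10]=[C:1](c2cc(F)cc(F)c2)[CH2:3][S:5](=O)(=O)[CH2:7]1>>C[C:2](/[CH:4]=[CH:10]\[C:1](c1cc(F)cc(F)c1)=[CH2:3])=[CH2:7].O=[S:5]=O`

Read from left to right, both reactions drawn here are of one class: each is a cheletropic loss of sulfur dioxide from a 2,7-dihydrothiepine 1,1-dioxide to a hexa-1,3,5-triene whose middle double bond is cis along the chain.

Both reactions start from the same kind of seven-membered ring, built from six carbon atoms and one sulfur atom. Around the ring run C1, C10, C4, C2, C7, S5 and C3, with C3 bonded to C1 and with double bonds drawn at C1-C10 and C4-C2. S5 bears two oxygen atoms, and C2 bears a methyl group. In each reaction C3-S5 breaks and C7-S5 breaks, and S5 leaves the ring with its two oxygen atoms. No bond forms between atoms that were apart in the reactant. Within the carbon chain, C3-C1, C10-C4 and C2-C7 each rise to a double bond, while C1-C10 and C4-C2 each drop to a single bond. The one group that is changed sits on C1. The 4-pyridyl member carries there a pyridine ring, joined through the carbon opposite its nitrogen atom. The 3,5-difluorophenyl member carries a benzene ring with two fluorine atoms, each meta to the carbon joined to C1. C1 keeps its three neighbours, and it stands next to C3, one end of a breaking bond. The products are sulfur dioxide and an open chain of six carbon atoms, C7, C2, C4, C10, C1 and C3, with methylene ends at C7 and C3.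

At 1.0 kcal/mol or less a gap counts as too close to call; the numbers compared are electronic energies in the gas phase; no structure is optimised anew for either level: the geometries are those of B3LYP-D3(BJ)/def2-SVP; the two barriers have one kind of zero: the reactant at its lowest located minimum.

The 4-pyridyl member comes to a barrier of 37.1 kcal/mol at M06-2X/def2-TZVP, the 3,5-difluorophenyl member to one of 35.9 kcal/mol, a gap of 1.2 kcal/mol with the 3,5-difluorophenyl member as the lower.

At ωB97M-V/def2-TZVP, the 4-pyridyl member has a barrier of 39.7 kcal/mol and the 3,5-difluorophenyl member one of 38.5 kcal/mol, a gap of 1.2 kcal/mol with the 3,5-difluorophenyl member as the lower.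

The change from M06-2X/def2-TZVP to ωB97M-V/def2-TZVP moves the 4-pyridyl member's barrier by +2.6 kcal/mol and the 3,5-difluorophenyl member's by +2.6 kcal/mol: taken as the 3,5-difluorophenyl member's barrier less the 4-pyridyl member's, the gap is -1.2 kcal/mol before the change and after, no move to the tenth.

Across 128 counted pairs of 92 reactions in this class, by size, the median move is 2.8 kcal/mol for a barrier and 0.1 kcal/mol for a gap, and eight gaps of ten move by 0.2 kcal/mol or less; of the 71 pairs whose gap is called at M06-2X/def2-TZVP, the order is kept at ωB97M-V/def2-TZVP by 66, turned round by none and too close to call for 5; this pair is one of those counted.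

For a further pair of this class, the gap at M06-2X/def2-TZVP carries over to ωB97M-V/def2-TZVP as it is, within 0.2 kcal/mol in eight cases of ten; a barrier by itself moves by 2.8 kcal/mol in the median, at least twice as far as a gap (0.1 kcal/mol); the 0.2 kcal/mol comes from the spread of the gaps' moves and holds nothing of the error of either level.

The gap of this pair moves by 0.0 kcal/mol, which lies within the 0.2 kcal/mol of eight in ten; the pair's order holds: the 3,5-difluorophenyl member has the lower barrier at M06-2X/def2-TZVP and at ωB97M-V/def2-TZVP.

How often such an estimate holds was counted on some computed cases of the class; for further cases it may hold less often.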